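Which bonds change in this step, and between which labelled atoms? The step as drawn is `C[C:7]1=[C:2](Cl)[CH2:9][O:3][C:8](=O)[CH2:1]1>>C[C:7]([C:2](Cl)=[CH2:9])=[CH2:1].O=[C:8]=[O:3]`. As drawn, from left to right, this step is a retro-hetero-Diels-Alder loss of carbon dioxide from a 3,6-dihydro-2-pyranone to a diene.

A methyl group sits on C7 and a chlorine atom on C2, and these two carbons share the double bond of the six-membered ring. C1 and C9 are methylene carbons, C1 bonded to C7 and C9 bonded to C2. C8 is the carbonyl carbon, bonded to C1 and to the ring oxygen O3, and O3 is bonded to C9. Two bonds break: C1-C8 and C9-O3. C1-C7 rises to a double bond, C2-C9 rises to a double bond, C7-C2 drops to a single bond, and O3-C8 rises to a double bond. C1 and C9 become the methylene ends of the diene `C=C(C)C(=C)Cl`, and C8 leaves with O3 and its carbonyl oxygen as `O=C=O`.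

Barriers are heights above the reactant at its lowest located minimum; every structure stays as optimised in the gas phase; a solvent model changes the energy alone; all barriers rest on electronic energies from B3LYP-D3(BJ)/def2-SVP. For this step a barrier of 41.3 kcal/mol in the gas phase stands beside one of 38.4 kcal/mol in a conductor-like polarizable continuum model of acetonitrile: a change of -2.9 kcal/mol. With 493 steps of this class counted, this change of medium moves the barrier by -2.4 kcal/mol in the median; -4.2 kcal/mol to -0.8 kcal/mol covers eight of ten steps; this step is one of the counted; it lies within that span. Where a further step of this class comes in, to get the barrier in the conductor-like model of acetonitrile, take 2.4 kcal/mol off the one in the gas phase, plus or minus 1.8 kcal/mol, the span's greatest distance from the median; the margin tells how well the one medium's barrier can stand in for the other's, nothing on the continuum model's accuracy; at 1.8 kcal/mol the margin is over half of the median's 2.4 kcal/mol: the rule says which way the barrier shifts rather than how far. Worked through for this step, 41.3 kcal/mol less 2.4 kcal/mol equals 38.9 kcal/mol, while the conductor-like model of acetonitrile gives 38.4 kcal/mol, so that 0.5 kcal/mol lies between the two, inside the margin; with nothing taken off the gap would be 2.9 kcal/mol.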